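The forecaster's first thought on seeing `C[c:7]1o[c:1](C)[c:9](N)[c:3]1C` beside `CC1=C(N)[C@]2(C)O[C@]12C` was about cost. I start there too, with the drawing in front of me.

What does the drawing say? The reactant is a five-membered ring with one oxygen. C1 and C7 are the two carbons next to that oxygen. Each of them bears a methyl group. C3 bears a methyl group as well, and C9 bears the amino group. In the product C1-C7 forms. Nothing on the list breaks. The oxygen then sits in a three-membered ring with C1 and C7. The four carbons make a four-membered ring that shares the new bond. I commit to that reading and move on.

Now the forecast. The forecaster reasoned that the closure would give up the stabilisation of the flat ring and would build two small fused rings in its place. It reasoned that the product should therefore lie high above the reactant. From there the forecaster concluded that the saddle point should look like the product. It expected the substituents to ease the closure only slightly. The forecaster judged that the barrier would be very high for a ring closure of this kind. For the geometry it expected the two carbons to have come close by the top of the path, and it guessed a late position.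

Next I turn to the geometry that the calculation delivers. The question is how close C1 and C7 stand at the top. The optimised saddle point has C1-C7 at 1.97 Å at the transition state. On this distance, the forecast of 1.90 Å for C1-C7 was 0.07 Å too short, which counts as a hit. For reference, the finished ring shows C1-C7 at 1.46 Å at the product end of the path.

A distance alone does not tell me how much bond there is. I need bond orders. A word on terms: by bond order is meant the Wiberg bond order in the IAO basis, by charge the IAO charge, at B3LYP-D3(BJ)/def2-SVP. With that fixed, the saddle point shows C1-C7 with a bond order of 0.44 at the transition state. Around the carbon frame I find C1-C9 with a bond order of 0.97, C7-C3 with a bond order of 1.03 and C9-C3 with a bond order of 1.54. I note how the changes are spread along the path: along the path the bonds change in one stage. Then the progress of the new bond: C1-C7 stands at 40% of its change in bond order at the transition state. That brings me to where the top lies. The blind forecast that the transition state would be late does not hold: the transition state is early.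

I also look at the two closing carbons themselves. They carry the same groups in the drawing, a methyl group and the oxygen. For C1 the calculation has a charge of 0.10 e on C1 at the reactant end of the path and a charge of -0.10 e on C1 at the transition state. For C7 it has a charge of 0.16 e on C7 at the reactant end of the path and a charge of 0.37 e on C7 at the transition state.

Only the energies are left. The convention comes in here: barriers are counted from the minimum at the reactant end of the path; unless something else is named they are given in electronic energy, in the gas phase, at ωB97M-V/def2-TZVP//B3LYP-D3(BJ)/def2-SVP. I take the two ends of the path and find a reaction energy of 55.1 kcal/mol in electronic energy between the minima at the two ends of the path at ωB97M-V/def2-TZVP//B3LYP-D3(BJ)/def2-SVP in the gas phase. Then I ask how high the top stands. I check the other functionals before the reference one. One gives a barrier in electronic energy above the minimum at the reactant end of the path at B3LYP-D3(BJ)/def2-SVP in the gas phase that comes to 97.3 kcal/mol. Another gives a barrier in electronic energy above the minimum at the reactant end of the path at M06-2X/def2-TZVP//B3LYP-D3(BJ)/def2-SVP in the gas phase that comes to 97.8 kcal/mol. The reference calculation yields a barrier in electronic energy above the minimum at the reactant end of the path at ωB97M-V/def2-TZVP//B3LYP-D3(BJ)/def2-SVP in the gas phase that comes to 96.5 kcal/mol. As for the height, the blind forecast of 62.0 kcal/mol for the barrier in electronic energy above the minimum at the reactant end of the path at ωB97M-V/def2-TZVP//B3LYP-D3(BJ)/def2-SVP in the gas phase was 34.5 kcal/mol too low.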